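You asked what this step does to the metal, and the place to begin is what it leaves alone: the phosphine with its cyclohexyl rings, both carbonyl groups, and the pyridine ring whose alkyne arm ends in a thiazole ring bearing a methyl group all appear unchanged on each side. Here is the step: `[RhH:3]<-1(<-[CH2:1]=[CH:2]1c1ccc(cn1)C#Cc1nc(C)sc1)(<-[C-]#[O+])(<-[C-]#[O+])<-[P:4](C1CCCCC1)(C1CCCCC1)C1CCCCC1>>[Rh:3](<-[C-]#[O+])([C@H:2]([CH3:1])c1ccc(C#Cc2nc(C)sc2)cn1)(<-[C-]#[O+])<-[P:4](C1CCCCC1)(C1CCCCC1)C1CCCCC1`. As drawn, the step is an insertion of an alkene into a rhodium-hydrogen bond that gives the branched alkyl. As drawn, C1-H3 forms, and Rh3-H3 and Rh3-C1 break. In the drawn product C1 has become a methyl group on C2, and Rh3 holds the alkyl through C2. The origin of both energies and geometries is OrbMol v2, a neural network potential. At the start Rh3 bears tricyclohexylphosphine and two carbon monoxide ligands, and H3 and the side-on alkene through C1 and C2 complete the set. The alkene starts turned across the bond from Rh3 to H3 and must line up on the way. This is one step of the cycle, from a complex taken as formed. Forms with the ligands rearranged were not computed. The forecast retold here is the forecaster's own, made from the kind of step, the drawing and a short note on the start, with no number in view.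

The forecaster took the start for a packed hydride, with the alkene held side-on and turned away from the bond to H3. It reasoned that the alkene had to turn about its axis to bring C1 next to H3, giving up part of the electron donation it received from the metal. It judged this turn fairly cheap, because both carbonyl groups compete for those electrons, though the phosphine would resist. It then pictured H3 moving to the terminal C1 while the metal slipped onto C2, with the electron-poor pyridine ring and its arm helping C2 carry the metal, against added crowding from the phosphine. Hydride shifts on this metal struck it as easy, and it settled on a modest barrier with the turning cost included. For the saddle point it pictured a tight ring of Rh3, H3, C1 and C2, with H3 still near the metal and the new bond to C1 still long. The product was short of electrons at the metal, yet it thought the new methyl group and the pyridine ring could lend support, and with a weak alkene bond traded for a strong carbon-hydrogen bond it judged the step mildly downhill.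

Now the calculation, energies first. OrbMol v2 was fitted to ωB97M-V/def2-TZVPD; a small network taught at that level on like steps corrected the electronic energies. Zero-point energy is missing from the electronic energies, while a hydrogen moves in this step. Barriers start from the starting minimum, as gas-phase electronic energy. The path takes a climb of 12.8 kcal/mol to the saddle point. One initial conformer lies behind the barrier. On the barrier the forecaster offered 12.0 kcal/mol, which is 0.8 kcal/mol too low. The second minimum sits 10.2 kcal/mol below the first, leaving an activation barrier of 23.0 kcal/mol for the way back. On the end minus the start the forecaster named -5.0 kcal/mol, which is 5.2 kcal/mol too high.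

Next, follow the atoms that do the work. Rh3-H3 is 1.55 Å in the reactant form and 1.61 Å at the saddle. The guess for Rh3-H3 in the transition structure, 1.64 Å, came out 0.03 Å too long. C1-H3 is 1.64 Å in the transition structure and 1.09 Å in the product form. On C1-H3 at the saddle point the forecaster said 1.70 Å, which is 0.06 Å too long. Rh3-C1 is 2.25 Å in the transition structure, and Rh3-C2 comes to 2.15 Å at the saddle point. C2-C1 moves from 1.40 Å through 1.43 Å at the transition state to 1.53 Å. Rh3-P4 passes from 2.44 Å in the reactant form to 2.38 Å at the saddle. The angle Rh3-H3-C1 measures 88° in the transition structure, and the angle C2-Rh3-H3 is 76° in the transition structure.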